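I start with what the two drawn molecules show. The first is `[H]/[N:3]=[C:7](\N)[N:1]=[C:2](N)N`. C2 carries two amino groups and a double bond to N1. N1 is joined by a single bond to C7. C7 carries one amino group and a double bond to N3, and N3 bears one hydrogen. The second molecule is `C[CH3:8]`. C8 is a methyl carbon with a methyl group next to it, and H8 is one of its hydrogens.

Now the product, `C[CH2:8][C:2](N)(N)[N:1]=[C:7](N)[NH2:3]`. I go through the bonds one at a time. C8-C2 forms. N3-H8 forms. C8-H8 breaks. That is two bonds made and one lost. The chain between them shifts as well. C2-N1 drops to a single bond. C7-N1 rises to a double bond. C7-N3 drops to a single bond. C2 ends up with four single bonds: two amino groups, the ethyl group and N1. N3 ends up as an amino nitrogen.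

I trace the reacting atoms at the saddle point: C8, C2, N1, C7, N3, H8, and back to C8. They form a ring of six atoms.

The structures are settled. The open matter is the height of the barrier. The saddle point and the minima on both sides were optimised at B3LYP-D3(BJ)/def2-SVP, and every other level is a single point on those geometries. How high is the barrier there? What do the other levels give for this same step? I fix the convention before any energy: what follows is electronic energy at B3LYP-D3(BJ)/def2-SVP in the gas phase wherever nothing else is named, with each barrier counted from the separated molecules.

I take the barriers in one pass: with the saddle point and the minima on both sides kept as optimised at B3LYP-D3(BJ)/def2-SVP, the barrier in electronic energy above the separated molecules in the gas phase comes to 51.2 kcal/mol at B3LYP-D3(BJ)/def2-SVP, 58.6 kcal/mol at B3LYP/def2-SVP, 55.9 kcal/mol at M06-2X/def2-TZVP and 56.2 kcal/mol at ωB97M-V/def2-TZVP.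

Next I ask about the dispersion term alone. Here, at B3LYP-D3(BJ)/def2-SVP, in electronic energy, the D3(BJ) dispersion term lowers the barrier, counted from the separated molecules, by 7.4 kcal/mol.

Then the shifts against the geometry's own level, one level after another. For the next level in line, going from B3LYP-D3(BJ)/def2-SVP to M06-2X/def2-TZVP//B3LYP-D3(BJ)/def2-SVP, in electronic energy in the gas phase, raises the barrier, counted from the separated molecules, by 4.7 kcal/mol. For the remaining level, going from B3LYP-D3(BJ)/def2-SVP to ωB97M-V/def2-TZVP//B3LYP-D3(BJ)/def2-SVP, in electronic energy in the gas phase, raises the barrier, counted from the separated molecules, by 5.0 kcal/mol.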